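At the reactant end of the path, before any bond has started to change, two separate molecules are present, and the step as a whole is written `O=[C:9]=[CH:6]F.O=[C:7]=[CH:3]C(F)(F)F>>O=[C:9]1[C@H:6](F)[C:7](=O)[C@@H:3]1C(F)(F)F`. The step drawn here, read from left to right, is a [2+2] cycloaddition of two ketenes to a cyclobutane-1,3-dione. One of the two molecules is fluoroketene, `O=[C:9]=[CH:6]F`. Its chain of three heavy atoms runs from oxygen to the inner carbon C9 and on to the outer carbon C6, with a double bond at each link. C6 bears one fluorine atom and one hydrogen atom, while C9 carries nothing beyond its oxygen and C6. The other molecule is trifluoromethylketene, `O=[C:7]=[CH:3]C(F)(F)F`. It is built on the same kind of chain, from oxygen to the inner carbon C7 and on to the outer carbon C3. C3 bears one hydrogen atom and a trifluoromethyl group, whose three fluorine atoms stand on a carbon without a label. C7 carries nothing beyond its oxygen and C3. Fluorine therefore sits directly on a reacting atom of one molecule, and the trifluoromethyl group sits directly on a reacting atom of the other.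

Two bonds form between the molecules. C6-C7 is a new bond from the outer carbon of fluoroketene to the inner carbon of trifluoromethylketene. C9-C3 is a new bond from the inner carbon of fluoroketene to the outer carbon of trifluoromethylketene. Each outer carbon thus meets the inner carbon of the other molecule, and the four carbons close a ring in the order C9, C6, C7, C3 and back to C9. Within the molecules, C6-C9 drops to a single bond and C3-C7 drops to a single bond. Each carbon-oxygen double bond remains as drawn, now as a ketone group on the ring. The product is `O=[C:9]1[C@H:6](F)[C:7](=O)[C@@H:3]1C(F)(F)F`, a four-membered ring. Its ketone carbons C9 and C7 stand at alternate ring positions, with C6 and C3 between them. In the product, C6 holds fluorine, hydrogen and the ring neighbours C9 and C7. C3 holds the trifluoromethyl group, hydrogen and the same two ring neighbours. Both C6 and C3 are drawn with a defined configuration. A bond's progress is the share made of its change in Wiberg bond order from end to end of the path; the energies, electronic, in the gas phase, at B3LYP-D3(BJ)/def2-SVP, count from the complex of the two partners. The barrier comes to 14.7 kcal/mol, the reaction energy to -28.2 kcal/mol. The saddle point has C6-C7 at 1.82 Å (bond order 0.52) and C9-C3 at 2.84 Å (bond order 0.10). 34%: so far, on the mean, the two forming bonds have come at the saddle point; over 68 steps of the class, computed alike, the median is 39%, and the middle eight tenths run from 29% to 47%: this step lies inside that span. Halved at the median of their reaction energies, -27.8 kcal/mol, these steps show a median of 33% at the saddle points of the more downhill half and of 43% in the other half: in this class the bonds have come less far at the saddle points of the more downhill steps; this step is of the more downhill half. Beside two other classes computed alike, from the most downhill on, each with its median reaction energy and the median of how far the bonds have come at its saddle points: 123 steps of the kind a 1,3-dipolar cycloaddition of an azomethine ylide to an alkyne: -67.2 kcal/mol, 21%; this step's own class, 68 steps: -27.8 kcal/mol, 39%; 143 steps of the kind a [2+2] cycloreversion of a beta-lactone to a ketene and a carbonyl compound: +25.4 kcal/mol, 62%. Of every 100 steps of this step's class 99 have the bond in C6-C7's place further along at the saddle point, 1 the one in C9-C3's place, and in 0 the two are level or no call can be made; in this step C6-C7 is the further along.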